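An ester group and a propyl group stand next to the reacting atoms in `CCOC(=O)[C:3]#[N+:2][S-:9].CCC[C:6]#[N:4]>>CCC[c:6]1[s:9][n:2][c:3](C(=O)OCC)[n:4]1`. In the left-hand molecule, the ethyl ester group stands on C3, which is triply bonded to N2; N2 carries a positive formal charge and is joined to the terminal S9, which carries a negative one. In the partner, the propyl group stands on C6, which is triply bonded to the terminal N4. Two bonds must form, C3-N4 and S9-C6. The product `CCC[c:6]1[s:9][n:2][c:3](C(=O)OCC)[n:4]1` has a five-membered ring of S9, N2, C3, N4 and C6, with the ester group still on C3 and the propyl group still on C6. The step drawn here, read from left to right, is a 1,3-dipolar cycloaddition of a nitrile sulfide to a cyano group.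

The saddle point of this step and the minima on both sides were optimised at B3LYP-D3(BJ)/def2-SVP, and each other level here is a single point on those geometries. How high is the barrier of this step? How far does that number differ from level to level? Unless something else is named, barriers are counted from the separated molecules and given in electronic energy, in the gas phase, at B3LYP-D3(BJ)/def2-SVP. For the change of basis set alone, with B3LYP-D3(BJ)/def2-SVP as the reference, B3LYP-D3(BJ)/def2-TZVP//B3LYP-D3(BJ)/def2-SVP gives a barrier, counted from the separated molecules, that is 3.0 kcal/mol higher, in electronic energy in the gas phase. For the further change of functional, with B3LYP-D3(BJ)/def2-SVP as the reference, ωB97X-D/def2-TZVP//B3LYP-D3(BJ)/def2-SVP gives a barrier, counted from the separated molecules, that is 5.9 kcal/mol higher, in electronic energy in the gas phase. Turning from the shifts to the barriers themselves, on the geometries optimised at B3LYP-D3(BJ)/def2-SVP, the saddle point's and those of the minima on both sides, the barrier in electronic energy above the separated molecules in the gas phase comes to 4.7 kcal/mol at B3LYP-D3(BJ)/def2-SVP, 7.7 kcal/mol at B3LYP-D3(BJ)/def2-TZVP and 10.6 kcal/mol at ωB97X-D/def2-TZVP.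

What does the whole step amount to, from the two reactants to the ring? The geometry's own level gives a -51.7 kcal/mol reaction energy between the separate, relaxed molecules of the two sides, in electronic energy at B3LYP-D3(BJ)/def2-SVP in the gas phase. The second level in the sequence gives a -48.6 kcal/mol reaction energy between the separate, relaxed molecules of the two sides, in electronic energy at B3LYP-D3(BJ)/def2-TZVP//B3LYP-D3(BJ)/def2-SVP in the gas phase. The third gives a -56.2 kcal/mol reaction energy between the separate, relaxed molecules of the two sides, in electronic energy at ωB97X-D/def2-TZVP//B3LYP-D3(BJ)/def2-SVP in the gas phase.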